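`[CH3:6][OH:8].FC(F)(F)[C:5](C1CC1)=[O:7]`

I start with what is drawn. C5 is a carbonyl carbon, double-bonded to O7. It bears a trifluoromethyl group and a cyclopropyl ring. The cyclopropyl ring has three carbons. On the other molecule, C6 bears three hydrogens, one of them H6, and it is joined to O8. O8 bears H8. So the second molecule is methanol.

I write the reaction down: `[CH3:6][OH:8].FC(F)(F)[C:5](C1CC1)=[O:7]>>[CH2:6]=[O:8].FC(F)(F)[C@H:5](C1CC1)[OH:7]`

The step drawn here, read from left to right, is an uncatalysed transfer of two hydrogens from an alcohol to a carbonyl group.

Now I read off the bonds. H6 goes from C6 to C5. H8 goes from O8 to O7. So H6-C5 forms and H8-O7 forms. H6-C6 breaks and O8-H8 breaks. That makes two bonds that form and two that break. C5-O7 drops to a single bond. C6-O8 rises to a double bond. The trifluoromethyl group and the ring keep all their bonds as drawn. I commit to that reading.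

What would someone expect from these structures alone? The forecaster reasoned that the trifluoromethyl group would pull electron density from C5. It expected C5 to be eager to accept a hydride. The forecaster argued that methanol would be a poor hydride donor. It guessed a value for the barrier from those two points. On timing, the forecaster reasoned that the trifluoromethyl group would make O7 a poor base. It expected H8 to stay put until hydride had begun to arrive at C5. The change in H6-C5 should then come ahead of the change in H8-O7. The forecaster pictured a path in two stages through one saddle point. It expected a central transition state.

Now I walk the path. Barriers are counted from the complex of the two partners; unless something else is named they are given in electronic energy, in the gas phase, at B3LYP-D3(BJ)/def2-SVP. By bond order is meant the Wiberg bond order in the IAO basis.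

I look at H6, between C6 and C5, and at H8, between O8 and O7. 5% into the stretch of the path in which the bonds change, the electronic energy at B3LYP-D3(BJ)/def2-SVP in the gas phase stands at 11.4 kcal/mol above the complex of the two partners; H6-C5 is 1.92 Å long (bond order 0.05), H8-O7 is 1.67 Å long (0.09), H6-C6 is 1.11 Å long (0.90), O8-H8 is 0.98 Å long (0.78).

Where does the transition state lie? The transition state comes at 51% of the stretch of the path in which the bonds change. The blind forecast that the transition state would be central holds: judged by how far the bond changes have come at the transition state, 52% on average (under 40% early, over 60% late), the transition state is central; the per cent of the stretch says where it lies on the way, which is another measure.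

How high is the climb? The calculation gives a barrier in electronic energy above the complex of the two partners at ωB97M-V/def2-TZVP//B3LYP-D3(BJ)/def2-SVP in the gas phase that comes to 35.7 kcal/mol. On the optimised path itself I find a barrier in electronic energy above the complex of the two partners at B3LYP-D3(BJ)/def2-SVP in the gas phase that comes to 31.1 kcal/mol. The blind forecast of 30.0 kcal/mol for the barrier in electronic energy above the complex of the two partners at B3LYP-D3(BJ)/def2-SVP in the gas phase lies 1.1 kcal/mol under the calculated value and counts as a hit.

Do H6-C5 and H8-O7 change one after the other? The blind forecast that H6-C5 would change before H8-O7 along the path does not hold: along the path H8-O7 and H6-C5 change together.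

Next, the shape of the path: the forecast that the path would run in two stages does not hold: the path has a single stage.

I go on along the path and return to H6-C6 and O8-H8. 75% into the stretch of the path in which the bonds change, the electronic energy at B3LYP-D3(BJ)/def2-SVP in the gas phase stands at 21.0 kcal/mol above the complex of the two partners; H6-C5 is 1.12 Å long (bond order 0.79), H8-O7 is 0.99 Å long (0.72), H6-C6 is 1.65 Å long (0.13), O8-H8 is 1.52 Å long (0.15).

The point at 75% of that stretch is not the path's end: its energy stands 17.6 kcal/mol above the minimum at the product end of the path. The step has a reaction energy of 3.4 kcal/mol in electronic energy between the minima at the two ends of the path at B3LYP-D3(BJ)/def2-SVP in the gas phase.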